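`O=C[C:5]1=[CH:3][C@H:4](c2ccccc2)[N:9]=[N:1][CH2:8]1`

All right, let us look at the ring on the board. C5 carries a formyl group and stands in a double bond to C3. C4, the next atom round from C3, carries a phenyl group and one hydrogen, and it is bonded to N9. C8 is a bare methylene group lying between C5 and N1. N1 and N9 are joined by a double bond, and they link C8 to C4. The ring as drawn has six atoms.

The step we want to walk through is `O=C[C:5]1=[CH:3][C@H:4](c2ccccc2)[N:9]=[N:1][CH2:8]1>>O=C[C:5](/[CH:3]=[CH:4]\c1ccccc1)=[CH2:8].[N:9]#[N:1]`. The step drawn here, read from left to right, is a retro-Diels-Alder loss of dinitrogen from a 3,6-dihydropyridazine to a diene.

Let us read off what must change. C4-N9 and C8-N1 break, and N1 and N9 leave as dinitrogen with a triple bond between them. C3-C4 rises to a double bond, C5-C8 rises to a double bond, and C3-C5 drops to a single bond. The formyl group stays on C5 and the phenyl group stays on C4, so the four carbons C8, C5, C3 and C4 end up as a conjugated diene with both groups attached.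

From these structures alone one would expect a large release of energy on losing dinitrogen. The forecaster reasoned that the triple bond of dinitrogen would be very strong and that the diene would gain conjugation with the carbonyl group and the phenyl ring. It concluded that a step this exothermic should have a transition state resembling the reactant, an early one with the ring still recognisable. The forecaster thought that the barrier should be kept down as well. It expected the two breaking bonds to differ. The forecaster argued that the phenyl group on C4 would delocalise the developing radical character as C4-N9 stretched and that the bare methylene C8 would have no such help. It concluded that C4-N9 should lengthen ahead of C8-N1. The path should then be asynchronous but concerted, with a single transition state, no intermediate and one stage.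

Now we turn to the path itself, starting from the reactant end. What follows is electronic energy at B3LYP-D3(BJ)/def2-SVP in the gas phase wherever nothing else is named, with each barrier counted from the minimum at the reactant end of the path. The two bonds to keep in view are C4-N9 and C8-N1, and for each of them we want a length and a bond order. By bond order is meant the Wiberg bond order in the IAO basis.

Let us stop on the climb and look at those two bonds in the molecule there: 25% into the stretch of the path in which the bonds change, the electronic energy at B3LYP-D3(BJ)/def2-SVP in the gas phase stands at 6.2 kcal/mol above the minimum at the reactant end of the path; C4-N9 is 1.94 Å long (bond order 0.54), C8-N1 is 1.61 Å long (0.78).

Where along this stretch is the top of the climb? The transition state comes at 29% of the stretch of the path in which the bonds change. Its height is the number we want next. The saddle point carries a barrier of 6.3 kcal/mol in electronic energy above the minimum at the reactant end of the path at B3LYP-D3(BJ)/def2-SVP in the gas phase. Beside it stands a barrier of 11.0 kcal/mol in electronic energy above the minimum at the reactant end of the path at ωB97M-V/def2-TZVP//B3LYP-D3(BJ)/def2-SVP in the gas phase.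

For the height of the climb, the blind forecast of 25.0 kcal/mol for the barrier in electronic energy above the minimum at the reactant end of the path at B3LYP-D3(BJ)/def2-SVP in the gas phase came out 18.7 kcal/mol too high. Now we ask where the saddle point stands in the bond changes. The blind forecast that the transition state would be early holds: judged by how far the bond changes have come, the transition state is early.

How many stages does the path have? The forecast that the path would run in one stage holds: the path has a single stage.

Back to the two carbon-nitrogen bonds on the board. Do they change at one moment or one after the other? For each bond we can ask where it reaches the middle of its change. C4-N9 reaches half of its change at 31% of the stretch of the path in which the bonds change. C8-N1 reaches half of its change at 46% of that stretch. On the sequence of these two bonds, the blind forecast that C4-N9 would change before C8-N1 along the path has the numbers leaning in its favour: they put C4-N9 ahead, though not by enough on every measure for a firm call.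

We cross to the other side of the saddle point and read the same two bonds once more. 51% into the stretch of the path in which the bonds change, the electronic energy at B3LYP-D3(BJ)/def2-SVP in the gas phase stands at 1.2 kcal/mol above the minimum at the reactant end of the path; C4-N9 is 2.19 Å long (bond order 0.24), C8-N1 is 1.89 Å long (0.40). The point at 51% of that stretch is not the path's end: its energy stands 35.6 kcal/mol above the minimum at the product end of the path. The calculation finds a reaction energy in electronic energy between the minima at the two ends of the path at B3LYP-D3(BJ)/def2-SVP in the gas phase that comes to -34.4 kcal/mol.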